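Start with the 3-pyridyl member as drawn, `C[C:9]1(C)[CH:4]=[CH:6][C:7](c2cccnc2)=[CH:3][S:8]1`: a six-membered ring of one sulfur and five carbons, in which S8 is bonded to C9 and C9 carries two methyl groups. The ethyl member, `CCC1=CSC(C)(C)C=C1`, has the same ring and the same two methyl groups. Written out with labels, the step is `C[C:9]1(C)[CH:4]=[CH:6][C:7](c2cccnc2)=[CH:3][S:8]1>>C[C:9](C)=[CH:4]/[CH:6]=[C:7](/c1cccnc1)[CH:3]=[S:8]`. S8-C9 breaks, and the ring opens into a chain with a thioaldehyde at C3 and a dimethyl-bearing carbon at C9. S8-C3 rises to a double bond, C9-C4 rises to a double bond and C6-C7 rises to a double bond, while C4-C6 drops to a single bond and C7-C3 drops to a single bond.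

The one change is the group on C7: 3-pyridyl in one member, ethyl in the other. C7 is bonded to neither S8 nor C9; it sits two bonds from S8 and three bonds from C9.

The forecaster reasoned that a group on C7 would act through conjugation and polarization. It pictured sulfur pulling electron density toward itself at the transition state. The forecaster expected a pyridyl ring to spread that density over itself and to stay conjugated with the forming diene and thioaldehyde. An ethyl group should offer only weak donation and no extended conjugation. The forecaster concluded that the 3-pyridyl member would have the lower barrier, and it guessed how wide the gap would be.

The level is ωB97M-V/def2-TZVP//B3LYP-D3(BJ)/def2-SVP in the gas phase and the energies are given in electronic energy, unless something else is named; a barrier is counted from the reactant at its lowest located minimum. The blind forecast that the 3-pyridyl member would have the lower barrier holds: the barrier in electronic energy above the reactant at its lowest located minimum at ωB97M-V/def2-TZVP//B3LYP-D3(BJ)/def2-SVP in the gas phase for the 3-pyridyl member, 31.8 kcal/mol, is lower than that for the ethyl member, 32.9 kcal/mol. For the width of the gap, the blind forecast of 1.2 kcal/mol for the gap by which the 3-pyridyl member would lie below the other, both barriers taken in electronic energy above the reactant at its lowest located minimum at ωB97M-V/def2-TZVP//B3LYP-D3(BJ)/def2-SVP in the gas phase, came out 0.1 kcal/mol too large, which counts as a hit. From one member to the other, the barrier in electronic energy above the reactant at its lowest located minimum at ωB97M-V/def2-TZVP//B3LYP-D3(BJ)/def2-SVP in the gas phase of the 3-pyridyl member lies 1.1 kcal/mol below that of the ethyl member.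

Now to the two transition states, where the bond to look at is S8-C9. In the optimised structures, S8-C9 at the transition state of the ethyl member, 2.64 Å, is shorter than that bond at the transition state of the 3-pyridyl member, 2.68 Å. By bond order is meant the Wiberg bond order in the IAO basis, at B3LYP-D3(BJ)/def2-SVP. By that measure, the share of its change in bond order that S8-C9 has made at the transition state of the ethyl member, 74%, and that at the transition state of the 3-pyridyl member, 77%, are about the same. On the position along the path, the transition state is late in both members.

For the finished thioaldehyde, the reaction energy in electronic energy between the reactant and the product, each at its lowest located minimum at ωB97M-V/def2-TZVP//B3LYP-D3(BJ)/def2-SVP in the gas phase for the ethyl member, 17.5 kcal/mol, is lower than that for the 3-pyridyl member, 19.0 kcal/mol. Going back to the barriers, the barrier in electronic energy above the reactant at its lowest located minimum at B3LYP-D3(BJ)/def2-SVP in the gas phase for the ethyl member, 24.5 kcal/mol, and that for the 3-pyridyl member, 23.6 kcal/mol, are about the same.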